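Look at the two molecules as drawn before anything else. The first is `C[C:8]1=[CH:2]C(=O)N1C`, a ring of four atoms that holds a nitrogen, a carbonyl carbon and the two carbons of a double bond. The nitrogen carries a methyl group. C2 bears one hydrogen and sits next to the carbonyl carbon. C8 bears a methyl group and sits next to the nitrogen. The second molecule is methane, `[CH4:5]`, of which one hydrogen, H5, and the carbon C5 take part. With labels, the whole step is `CN1C(=O)[CH:2]=[C:8]1C.[CH4:5]>>CN1C(=O)[CH2:2][C:8]1(C)[CH3:5]`.

Which bonds must change? C5-H5 breaks. C2-H5 forms, and C8-C5 forms. C8-C2 drops to a single bond. The product `CN1C(=O)[CH2:2][C:8]1(C)[CH3:5]` then has two methyl groups on C8 and a methylene group at C2.

What would you expect from the structures alone? A forecaster who saw no number reasoned that the nitrogen pushes electron density toward C2 and that the carbonyl group pulls it the same way. It reasoned that H5 would therefore travel like a proton to C2, while the methyl carbon would settle on C8 like a carbanion. The forecaster thought that methane, with its strong and almost unpolarised bond, would give scant help, so it expected a barrier out of thermal reach. The forecaster argued that hydrogen is the lighter mover, so C2-H5 should change before C8-C5. It expected a transition state midway along the changes. It also expected the path to run in two stages through the one saddle, hydrogen shift and then carbon-carbon closure.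

Now walk along the path. Two conventions are needed for that: energies are given in electronic energy at B3LYP-D3(BJ)/def2-SVP in the gas phase, unless something else is named, and a barrier is counted from the complex of the two partners; and by bond order is meant the Wiberg bond order in the IAO basis.

Where do the atoms stand at the reactant end of the stretch? Look at how close H5 is to C2 and C5 to C8: at 2% of the stretch of the path in which the bonds change the electronic energy at B3LYP-D3(BJ)/def2-SVP in the gas phase is 31.3 kcal/mol above the complex of the two partners, with C2-H5 at 1.86 Å (bond order 0.04), C8-C5 at 2.50 Å (0.02), C5-H5 at 1.08 Å (0.87).

How high is the top? At the saddle point the reacting atoms form a ring of four atoms, and the calculation finds a barrier in electronic energy above the complex of the two partners at B3LYP-D3(BJ)/def2-SVP in the gas phase that comes to 65.6 kcal/mol. A second level on the same geometry yields a barrier in electronic energy above the complex of the two partners at ωB97M-V/def2-TZVP//B3LYP-D3(BJ)/def2-SVP in the gas phase that comes to 70.7 kcal/mol. On the height: the blind forecast of 88.0 kcal/mol for the barrier in electronic energy above the complex of the two partners at B3LYP-D3(BJ)/def2-SVP in the gas phase lies 22.4 kcal/mol over the calculated value.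

Where on the stretch does that top sit? The transition state lies at 39% of the stretch of the path in which the bonds change. The blind forecast that the transition state would be central holds: judged by how far the bond changes have come, the transition state is central.

Next, watch each bond in turn. C5-H5 reaches half of its change at 35% of the stretch of the path in which the bonds change, and C2-H5 reaches half of its change at 41% of that stretch. For the carbon-carbon bond, C8-C5 reaches half of its change at 48% of that stretch. As to the sequence of the two new bonds, the blind forecast that C2-H5 would change before C8-C5 along the path has the numbers leaning in its favour: they put C2-H5 ahead, though not by enough on every measure for a firm call.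

Then go to the product end and look at the same three distances once again: at 100% of the stretch of the path in which the bonds change the electronic energy at B3LYP-D3(BJ)/def2-SVP in the gas phase is 2.2 kcal/mol below the complex of the two partners, with C2-H5 at 1.08 Å (bond order 0.93), C8-C5 at 1.99 Å (0.87), C5-H5 at 2.39 Å (0.00).

And the number of stages? The blind forecast that the path would run in two stages does not hold: the path has a single stage.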